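I start at the reactant end, where every bond stands as drawn. The whole change is this: `COC(=O)[c:11]1[n:1][cH:2][cH:5][n:6][n:4]1.CS[CH:7]=[CH2:3]>>COC(=O)[C@:11]12[N:1]=[CH:2][C@H:5]([N:6]=[N:4]1)[C@H:7](SC)[CH2:3]2`. As drawn, from left to right, this step is a Diels-Alder reaction of an azine with an alkene.

I take the azine `COC(=O)[c:11]1[n:1][cH:2][cH:5][n:6][n:4]1` now. It is a six-membered ring of three carbons and three nitrogens. I place the atoms by walking round the ring: C11, N1, C2, C5, N6, N4, and back to C11. The ester group stands on C11. C2 and C5 each carry a hydrogen. N4 and N6 are neighbours.

Now the alkene `[CH2:3]=[CH:7]SC`. It has two carbons. C7 carries the sulfur with its methyl group, and C3 is the methylene end.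

Next I read the bonds off the drawing. Two bonds form: C11-C3 and C5-C7. The methylene end goes to the carbon with the ester group. The sulfur-bearing carbon goes to C5. C3-C7 drops to a single bond. N4-N6 and N1-C2 are double bonds in the drawn product. C11 and C5 become the bridgeheads, and three bridges join them: N1-C2, N4-N6 and C3-C7. No atom leaves in this step. The ester group stays on C11, and the sulfur stays on C7.

I fix my terms now: what follows is electronic energy at B3LYP-D3(BJ)/def2-SVP in the gas phase wherever nothing else is named, with each barrier counted from the complex of the two partners. For the bonds, bond orders are Wiberg bond orders in the IAO basis.

I look at the gaps C11-C3 and C5-C7. In the calculation, once 26% of the stretch of the path in which the bonds change lies behind, the electronic energy at B3LYP-D3(BJ)/def2-SVP in the gas phase has come to 17.1 kcal/mol above the complex of the two partners; C11-C3 measures 2.28 Å (bond order 0.18), C5-C7 measures 2.50 Å (0.12).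

How high is the transition state? The calculation finds a barrier of 23.5 kcal/mol at B3LYP-D3(BJ)/def2-SVP in the gas phase, in electronic energy, above the complex of the two partners. Beside it stands a barrier of 24.9 kcal/mol at ωB97M-V/def2-TZVP//B3LYP-D3(BJ)/def2-SVP in the gas phase, in electronic energy, above the complex of the two partners.

Where does the transition state lie on the way? 51% of the stretch of the path in which the bonds change lies before the transition state.

How far have the bond changes come there? Judged by how far the bond changes have come at the transition state, 43% on average (under 40% early, over 60% late), the transition state is central; the per cent of the stretch says where it lies on the way, which is another measure.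

I note the shape of the path as well. Along the path the bonds change in one stage.

I return to C11-C3 and C5-C7. On the computed path, once 96% of the stretch of the path in which the bonds change lies behind, the electronic energy at B3LYP-D3(BJ)/def2-SVP in the gas phase has come to 2.4 kcal/mol above the complex of the two partners; C11-C3 measures 1.60 Å (bond order 0.90), C5-C7 measures 1.75 Å (0.84). At 96% of that stretch the path is not yet at its end: the energy there lies 8.7 kcal/mol above the minimum at the product end of the path. The step comes with a reaction energy of -6.3 kcal/mol at B3LYP-D3(BJ)/def2-SVP in the gas phase, in electronic energy, between the minima at the two ends of the path. B3LYP-D3(BJ)/def2-SVP puts this step's reaction energy too high: on the same geometries ωB97M-V/def2-TZVP gives -13.4 kcal/mol.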